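Exam question: how does the step `CO[CH2:3][C:6]1([N+:8](=[O:5])[O-:9])CCCCC1>>CO[CH:3]=[C:6]1CCCCC1.[N:8](=[O:5])[OH:9]` run along its path, where does its transition state lie, and how high is its barrier?

The answer starts at the reactant end of the path, with `CO[CH2:3][C:6]1([N+:8](=[O:5])[O-:9])CCCCC1`. C6 is a member of a saturated six-membered carbocycle, and it carries two substituents: the nitro group, bound through C6-N8, and a methoxymethyl chain, bound through C3-C6. In the nitro group N8 bears the positive formal charge and O9 the negative one, and O5 is drawn with a double bond to N8. C3 carries the methoxy oxygen and two hydrogens, of which H3 is the one that moves. As drawn, from left to right, this step is a five-centre loss of nitrous acid from a nitroalkane. The products as drawn are the alkene `CO[CH:3]=[C:6]1CCCCC1` and the acid `[O:5]=[N:8][OH:9]`. H3-C3 breaks, C6-N8 breaks and H3-O9 forms, so H3 passes from C3 to O9. C3-C6 rises to a double bond. The atoms H3, C3, C6, N8 and O9 are linked in that order in the reactant, and H3-O9 is the new bond that closes this chain. Open are the height of the path and the way these bonds move along it.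

For the energies, the level is B3LYP-D3(BJ)/def2-SVP in the gas phase, the energies are given in electronic energy and a barrier is counted from the minimum at the reactant end of the path, unless something else is named. For the bonds, by bond order is meant the Wiberg bond order in the IAO basis. The bonds to look at along the path are H3-O9, H3-C3 and C6-N8. In the calculation, at 27% of the stretch of the path in which the bonds change, the electronic energy at B3LYP-D3(BJ)/def2-SVP in the gas phase is 19.0 kcal/mol above the minimum at the reactant end of the path, with H3-O9 at 2.05 Å (bond order 0.03), H3-C3 at 1.10 Å (0.90), C6-N8 at 1.95 Å (0.58).

The path has a single stage. Where does the transition state lie? The transition state comes at 82% of the stretch of the path in which the bonds change. How high is it? The climb comes out as a barrier of 43.8 kcal/mol in electronic energy above the minimum at the reactant end of the path at B3LYP-D3(BJ)/def2-SVP in the gas phase. Beside it stands a barrier of 47.3 kcal/mol in electronic energy above the minimum at the reactant end of the path at ωB97M-V/def2-TZVP//B3LYP-D3(BJ)/def2-SVP in the gas phase.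

The hydrogen H3 has two bonds to watch. Do H3-C3 and H3-O9 change together or one after the other? Along the path H3-C3 and H3-O9 change together. And which has come further at the transition state, C6-N8 or H3-C3? C6-N8 is further along than H3-C3 at the transition state. Is the transition state early or late? Early or late is judged here by the bond orders: on average the three forming and breaking bonds have come 61% of their way at the transition state (early under 40%, late over 60%), which makes it late; the place on the way, in per cent of the stretch, is a second measure.

At the saddle point itself the atoms to look at are again H3, C3, O9, C6 and N8. At 82% of the stretch of the path in which the bonds change, the electronic energy at B3LYP-D3(BJ)/def2-SVP in the gas phase is 43.8 kcal/mol above the minimum at the reactant end of the path, with H3-O9 at 1.29 Å (bond order 0.39), H3-C3 at 1.35 Å (0.44), C6-N8 at 2.32 Å (0.18). From the point at 82% of that stretch the energy has 29.0 kcal/mol yet to fall to the minimum at the product end of the path. The calculation gives a reaction energy of 14.8 kcal/mol in electronic energy between the minima at the two ends of the path at B3LYP-D3(BJ)/def2-SVP in the gas phase.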